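Question: how high is the barrier of the step `CC(C)(C)[C:2]#[N:1].[OH:9][NH2:5]>>CC(C)(C)/[CH:2]=[N:1]/[H].[O:9]=[NH:5]` at each level of theory applied to one set of optimised structures?

At the saddle point the reacting atoms form a ring of six atoms, running C2, N1, H9, O9, N5, H5 and back to C2. Around this ring `[NH2:5][OH:9]` hands two hydrogens to `CC(C)(C)[C:2]#[N:1]`: H5 moves from N5 to C2, and H9 moves from O9 to N1. C2-H5 and N1-H9 form, while N5-H5 and O9-H9 break. N5-O9 rises to a double bond, which leaves `N=O` beside `[H]/[N:1]=[CH:2]/C(C)(C)C`, and the triple bond C2-N1 of the cyano group becomes the double bond of the product.

The saddle point and the minima on both sides were optimised at B3LYP-D3(BJ)/def2-SVP in the gas phase; each other level is a single point on those structures. Three questions are open. What does the dispersion term do to the barrier? What does each of the other levels do to it? How high is the barrier at each level?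

Barriers are counted from the separated molecules; unless something else is named they are given in electronic energy, in the gas phase, at B3LYP-D3(BJ)/def2-SVP. The shifts come before the barriers themselves. At B3LYP-D3(BJ)/def2-SVP, in electronic energy, the D3(BJ) dispersion term lowers the barrier, counted from the separated molecules, by 4.1 kcal/mol. Now the two remaining levels, in turn. Set against B3LYP-D3(BJ)/def2-SVP, M06-2X/def2-TZVP//B3LYP-D3(BJ)/def2-SVP raises the barrier, counted from the separated molecules, by 16.4 kcal/mol, both in electronic energy in the gas phase. Next in turn, set against B3LYP-D3(BJ)/def2-SVP, ωB97M-V/def2-TZVP//B3LYP-D3(BJ)/def2-SVP raises the barrier, counted from the separated molecules, by 15.5 kcal/mol, both in electronic energy in the gas phase.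

With the shifts told, how high is the barrier itself? With the saddle point and the minima on both sides kept as optimised at B3LYP-D3(BJ)/def2-SVP, the barrier in electronic energy above the separated molecules in the gas phase comes to 31.2 kcal/mol at B3LYP-D3(BJ)/def2-SVP, 35.3 kcal/mol at B3LYP/def2-SVP, 47.5 kcal/mol at M06-2X/def2-TZVP and 46.7 kcal/mol at ωB97M-V/def2-TZVP.

What is the energy between the two sides of the step? Between `CC(C)(C)C#N` with `NO` and the two products the calculation finds a reaction energy in electronic energy between the separate, relaxed molecules of the two sides at B3LYP-D3(BJ)/def2-SVP in the gas phase that comes to 23.8 kcal/mol. In the same order of levels, the second place goes to a reaction energy in electronic energy between the separate, relaxed molecules of the two sides at B3LYP/def2-SVP//B3LYP-D3(BJ)/def2-SVP in the gas phase that comes to 24.9 kcal/mol. The third place goes to a reaction energy in electronic energy between the separate, relaxed molecules of the two sides at M06-2X/def2-TZVP//B3LYP-D3(BJ)/def2-SVP in the gas phase that comes to 31.0 kcal/mol. The fourth place goes to a reaction energy in electronic energy between the separate, relaxed molecules of the two sides at ωB97M-V/def2-TZVP//B3LYP-D3(BJ)/def2-SVP in the gas phase that comes to 28.5 kcal/mol.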